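The groups at the reacting atoms can be read off the reaction as drawn: `C/[N+:7]([CH2-:1])=[CH:9]\[C:6](C)=O.c1cc([C:8]#[CH:2])ccn1>>C[N:7]1[CH2:1][C:8](c2ccncc2)=[CH:2][C@@H:9]1[C:6](C)=O`. As drawn, from left to right, this step is a 1,3-dipolar cycloaddition of an azomethine ylide to an alkyne. The ylide is an open-chain molecule built around N7, which carries a methyl group and a formal positive charge. One of the two other carbons bound to N7 is C1, a methylene end with the formal negative charge. The other is C9, joined to N7 by a double bond. C9 bears one hydrogen and an acetyl group, whose carbonyl carbon is C6, so a carbonyl group stands directly next to this reacting carbon. The alkyne partner consists of a pyridine ring and an ethynyl group. C8 is the alkyne carbon bound to the pyridine ring, at the ring carbon opposite the ring nitrogen. C2 is the alkyne carbon that bears one hydrogen. The two molecules combine into a single neutral product, which contains a five-membered ring with one nitrogen. On the product side, C9-C2 forms and C1-C8 forms, giving the ring sequence N7, C1, C8, C2, C9. C2-C8 drops to a double bond, which lies within the ring. The double bond at N7 is gone: N7 now has three single bonds to carbon, and neither N7 nor C1 carries a formal charge. C9 has become a stereocentre with four different substituents, and the product is drawn as one configuration at that carbon. Each reaction energy is taken between the separate, relaxed molecules of the two sides; all energies are electronic energies in the gas phase; both levels are run on one set of geometries, from B3LYP-D3(BJ)/def2-SVP. At M06-2X/def2-TZVP this step's reaction energy is -70.2 kcal/mol; at ωB97M-V/def2-TZVP it is -76.1 kcal/mol: the reaction energy shifts by -5.9 kcal/mol. Within the class, over 482 counted steps, the median shift is -5.5 kcal/mol, with eight of ten between -6.7 kcal/mol and -4.3 kcal/mol; this step is among those counted and lies inside that span. Given a further step of the class, the estimate of the reaction energy at ωB97M-V/def2-TZVP is the value at M06-2X/def2-TZVP less 5.5 kcal/mol, allowing 1.2 kcal/mol, as far as that span reaches from the median; it is the shift's spread that the margin measures: how near either level comes to the true value is another matter. For this step the rule yields -70.2 kcal/mol less 5.5 kcal/mol, that is -75.7 kcal/mol; at ωB97M-V/def2-TZVP the calculation gives -76.1 kcal/mol; the two values lie 0.4 kcal/mol apart, inside the margin.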